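Let us walk through this one slowly, and let us start at the reactant end of the path, where every bond is still as drawn. The reactant is `[H]/[N:1]=[C:3](\OC=O)[CH:6]=[O:2]`. You see an imine: N1 carries a hydrogen and is double-bonded to C3. C3 holds two further groups, a formate ester oxygen and the aldehyde carbon C6, and C6 is double-bonded to O2. Read along the chain: N1, C3, C6, O2. Four atoms in a row, with a double bond at each end.

Now look at the product, `O=CO[C@@:3]12[O:2][C@@H:6]1[NH:1]2`. What has to happen? N1-C6 forms and C3-O2 forms. The link between C3 and C6 stays, so each new bond closes a three-membered ring onto it, and the two small rings share that edge. N1-C3 drops to a single bond, and C6-O2 drops to a single bond. The formate group on C3 is carried along as it is. The reacting atoms make a ring of four at the transition state.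

That leaves you with three questions. How high is the climb? Where on the path does the transition state lie? And do the two new bonds close as a pair, or one after the other?

Two conventions, then we go. For the energies, barriers are counted from the minimum at the reactant end of the path; unless something else is named they are given in electronic energy, in the gas phase, at B3LYP-D3(BJ)/def2-SVP. For the bonds, the bond orders are of Wiberg's kind, in the IAO basis.

Where do the two pairs of atoms stand at the start of the stretch? Keep your eye on the two gaps across the chain: 1% into the stretch of the path in which the bonds change, the electronic energy at B3LYP-D3(BJ)/def2-SVP in the gas phase stands at 22.6 kcal/mol above the minimum at the reactant end of the path; N1-C6 is 2.09 Å long (bond order 0.10), C3-O2 is 2.24 Å long (0.09).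

What do you watch next? The same two distances and their bond orders, and the energy beside them, now at the top of the profile. The calculation gives it as follows: 78% into that stretch the energy stands at 81.2 kcal/mol; N1-C6 is 1.58 Å long (bond order 0.81), C3-O2 is 1.72 Å long (0.61).

So how high is the climb? At the level of the geometry the calculation gives an 81.2 kcal/mol barrier in electronic energy above the minimum at the reactant end of the path at B3LYP-D3(BJ)/def2-SVP in the gas phase. With the energy taken again on the same geometries, it gives a 78.3 kcal/mol barrier in electronic energy above the minimum at the reactant end of the path at ωB97M-V/def2-TZVP//B3LYP-D3(BJ)/def2-SVP in the gas phase.

One question is still open, the one on the sequence of the two ring closures. Which new bond sets the pace? By the calculated bond orders, along the path C3-O2 lags behind N1-C6.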